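In `COc1ccc(-c2ccc(-[c:4]3[n:6][s:2][c:7](=O)[o:5]3)o2)cc1>>COc1ccc(-c2ccc([C:4]#[N+:6][S-:2])o2)cc1.O=[C:7]=[O:5]`, C4 of the reactant carries a furan ring, bonded through a carbon next to the furan oxygen; the other carbon next to that oxygen bears a phenyl ring with a methoxy group para to the furan, and C7 bears a carbonyl oxygen. The step drawn here, read from left to right, is a loss of carbon dioxide from a 1,3,4-oxathiazol-2-one to a nitrile sulfide. The reactant is one neutral molecule with no formal charges. Its heterocycle has five ring atoms. Going round that ring, C4 is bonded to N6, N6 to S2, S2 to C7, C7 to O5 and O5 back to C4. The product side holds two separate molecules. In the nitrile sulfide, the furan-bearing C4 is joined to N6 by a triple bond; N6 bears a formal positive charge, and S2, bonded to N6 alone, bears a formal negative charge. In carbon dioxide, C7 is joined by double bonds to O5 and to the former carbonyl oxygen. Two bonds are gone on the product side: C4-O5 and S2-C7. No pair of atoms is bonded there that was unbonded in the reactant; what is new is the triple bond C4-N6 and the double bond C7-O5, each between atoms that are neighbours in the ring. The heterocycle itself is gone, with C4 and O5 now in different molecules, and S2 and C7 likewise. The comparison is of electronic energies in the gas phase; one set of geometries, optimised at B3LYP-D3(BJ)/def2-SVP, serves both levels; reaction energies are differences between the separate, relaxed molecules of the two sides. From B3LYP/def2-SVP to B3LYP-D3(BJ)/def2-SVP this step's reaction energy goes from 8.6 kcal/mol to 13.2 kcal/mol: the reaction energy shifts by +4.6 kcal/mol. In this class, with 261 steps counted, the median shift is +4.8 kcal/mol, with eight of ten between +4.5 kcal/mol and +5.3 kcal/mol; this step is among those counted and lies inside that span. On a further step of the class, its reaction energy at B3LYP/def2-SVP plus 4.8 kcal/mol stands for the one at B3LYP-D3(BJ)/def2-SVP, with a margin of 0.5 kcal/mol (how far the span above reaches from its median); such a margin covers the move from one level to the other and says nothing of the error left at the second. Worked on this step, 8.6 kcal/mol plus 4.8 kcal/mol makes 13.4 kcal/mol; the calculation at B3LYP-D3(BJ)/def2-SVP has 13.2 kcal/mol; 0.2 kcal/mol apart, inside the margin.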